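Look first at the groups that sit next to the metal in this rhodium complex: `[Rh+2:5]<-1<-2<-3<-4(<-[n:6]5c(ccnc5N(C)C)-c5[cH:1]cc(OC)c(c5)OCc5ccccc5)([O:3]C(C(C)(C)C)=[O:4])<-[c]5(C)[c-]4([c]3([c]1([c]25C)C)C)C>>[Rh+2:5]<-1<-2<-3<-4<-5(<-[O:3]=C(C(C)(C)C)[OH:4])(<-[c]6([c-]4(C)[c]3([c]2([c]61C)C)C)C)[c:1]1c(-c2ccnc(N(C)C)[n:6]25)cc(OCc2ccccc2)c(c1)OC`. The ligands on Rh5 at the start include pentamethylcyclopentadienyl and pivalate. The carbocycle holds the rhodium side-on through all its ring carbons, while the carboxylate holds it through O3 alone, and O4 stays away from the metal as the carbonyl oxygen of a free arm. You find one further neighbour in N6, a ring nitrogen of a pyrimidine. That pyrimidine carries a dimethylamino group on the carbon between its ring nitrogens and an aryl ring on the carbon beside N6. The aryl ring has a methoxy group and a benzyloxy group on adjacent carbons. The source of both geometries and energies is a neural network potential named OrbMol v2.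

Which atoms move? As drawn, Rh5-C1 and H1-O4 form, and C1-H1 breaks. What happens here is a carbon-hydrogen cleavage at rhodium in which a bound carboxylate takes the hydrogen. C1 is an aryl carbon beside the one that holds the pyrimidine, and it carries H1 at the start. The new bond to C1 completes a ring of five atoms: Rh5, C1, the aryl carbon beside it, the pyrimidine carbon and N6. O3 stays on Rh5 in both drawings, and the group on it ends as pivalic acid. The dimethylamino, methoxy and benzyloxy groups keep their places. This is a single step of the cycle, from a complex taken as already formed.

What does the drawing leave open? Where does C1 lie before the step begins? At the start C1 is within reach of Rh5, a contact that is not drawn. How does that contact develop? Rh5-C1 runs from 2.50 Å through 2.18 Å in the transition structure to 2.02 Å. How does the hydrogen travel? In the reactant form C1-H1 is 1.09 Å, at the saddle point 1.35 Å. H1-O4 moves from 1.28 Å at the saddle point to 0.98 Å in the product form. And its path? The angle C1-H1-O4 is 168° at the saddle. What does the carboxylate oxygen on the metal do meanwhile? Rh5-O3 runs from 2.08 Å through 2.12 Å in the transition state to 2.17 Å. What of the angles at the metal? The angle N6-Rh5-C1 is 76° at the saddle and 78° in the product form, and the angle O3-Rh5-C1 is 93° in the transition structure.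

Now for the energies. OrbMol v2 imitates ωB97M-V/def2-TZVPD, and a small network taught at that level on similar steps corrected the electronic energies. The system is a cation with one charge, taken without a counterion. Values are gas-phase electronic energy, counted from the starting form. You get a barrier of 10.4 kcal/mol. One starting conformer underlies the barrier. The step ends 4.9 kcal/mol below its start, which leaves 15.3 kcal/mol for the reverse step. Where does the count begin? The barrier counts from the form with a free carboxylate arm, not from the chelate. What else do you keep in mind? Zero-point energy is left out of the electronic energies, while a hydrogen moves in this step.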